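On the left of `Cl[C:1]#[N+:8][O-:9].C=CCN1C(=O)[CH:7]=[CH:6]C1=O>>C=CCN1C(=O)[C@H:7]2[C:1](Cl)=[N:8][O:9][C@H:6]2C1=O`, C1 of the small molecule carries a chlorine, and each end of the alkene, C6 and C7, carries one hydrogen and a carbonyl carbon. As drawn, from left to right, this step is a 1,3-dipolar cycloaddition of a nitrile oxide to an alkene. The nitrile oxide `[O-:9][N+:8]#[C:1]Cl` is a chain of C1, N8 and O9 with that chlorine on C1: C1 is triple-bonded to N8, N8 is single-bonded to O9, and the drawing puts a formal plus on N8 and a formal minus on O9. The alkene partner `C=CCN1C(=O)[CH:7]=[CH:6]C1=O` is a five-membered imide. Its ring nitrogen stands between two carbonyl groups, and C6 and C7, joined by a double bond, complete the ring. That ring nitrogen also carries an allyl group, and the double bond of the allyl group is drawn unchanged on both sides of the arrow. The imide nitrogen and both carbonyl groups are likewise drawn the same on both sides.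

Now the bonds. Two bonds form: C1-C7 joins the carbon of the nitrile oxide to one alkene carbon, and O9-C6 joins its oxygen to the other. C1-N8 drops to a double bond, and C7-C6 drops to a single bond. The bonds to chlorine and to hydrogen stay as they are. What is new in the product is a second five-membered ring, which shares C6 and C7 with the imide ring and holds C1, N8 and O9. The formal charges are gone from N8 and O9, and C6 and C7 are drawn as stereocentres.

Geometries from B3LYP-D3(BJ)/def2-SVP; on them electronic energies in the gas phase, barriers from the complex of the two partners. Counted from the separated molecules this step's barrier at B3LYP-D3(BJ)/def2-SVP is negative, -0.1 kcal/mol: the two first bind to a complex 8.0 kcal/mol below them, and the saddle point still lies below where they started; so the barriers here count from that complex. Keep basis-set superposition in mind: with a double-zeta basis, partners that sit close use each other's basis functions, so the complex and the saddle point both come out a few kcal/mol too low relative to the separated molecules. +0.8 kcal/mol: by so much this step's barrier moves from B3LYP-D3(BJ)/def2-SVP, 7.9 kcal/mol, to B3LYP-D3(BJ)/def2-TZVP, 8.7 kcal/mol. For that change the class's median is +0.7 kcal/mol over 1,474 steps computed alike; eight of ten lie between +0.1 kcal/mol and +1.2 kcal/mol; this step lies inside that span. The barrier at B3LYP-D3(BJ)/def2-SVP with the class's median added came within 0.6 kcal/mol of the barrier at B3LYP-D3(BJ)/def2-TZVP in eight of ten or more of these steps: allow for as much on a next step of the class. For this step too the sum came within the allowance: 8.6 kcal/mol, 0.1 kcal/mol from its barrier at B3LYP-D3(BJ)/def2-TZVP; taken as it is, the barrier at B3LYP-D3(BJ)/def2-SVP misses that at B3LYP-D3(BJ)/def2-TZVP by 0.8 kcal/mol; this step is itself among the 1,474 steps counted.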